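Seeing `c1ccccc1-c1cc(n2nc[c:5](c2n1)[CH:6]=[CH2:3])NCc1cccnc1.C[CH:4]C>>c1cccc(c1)-c1cc(n2c(n1)[c:5]([CH:6][CH2:3][CH:4](C)C)cn2)NCc1cccnc1`, the forecaster thought that the isopropyl radical should attack through C4 at the unsubstituted alkene end C3. It reasoned that the unpaired electron would move to C6 and spread into the fused ring.

What do the drawn structures settle on their own? C3 is the methylene end of the vinyl group, C6 is its inner carbon, and C5 is the ring carbon that bears it. C4 is the radical carbon of the isopropyl radical. C3-C4 forms, and C3-C6 drops to a single bond. In the product, the radical centre stands on C6.

What has to be known to place the new bond at the saddle point? The forecaster reasoned that trading an alkene pi bond for a carbon-carbon sigma bond should make the step clearly exothermic. It expected an early saddle point from this, with a long new bond.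

And what would fix the height of the barrier? The isopropyl radical was thought to be nucleophilic because its two methyl groups donate electron density. The forecaster expected the electron-poor pyrimidine-type nitrogens to give the alkene some acceptor character. It judged that the electron-rich pyrazole-like part and the amino group should keep this help modest. The forecaster reasoned that the large polarisable substrate should bind the radical by dispersion, and that part of this binding would be lost at the transition state. That loss should raise the apparent barrier. The forecaster concluded with one figure for the barrier and one for the forming C3-C4 bond.

What happens here is an addition of a carbon radical at the unsubstituted end of a vinyl arene.

What must be fixed before any energy can be read? The scale is gas-phase electronic energy, from the complex of both partners. The source of the coordinates and energies is a neural network potential, OrbMol v2.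

How high is the saddle point? The calculation finds a 5.9 kcal/mol barrier. The blind guess of 7.0 kcal/mol for the barrier lies 1.1 kcal/mol over the calculated value. The start is one located arrangement of the partners, in one conformer, which need not be the lowest.

What of the step as a whole? It carries a -28.6 kcal/mol reaction energy, between the minima at either end.

Which lengths can say what the saddle point looks like? The alkene bond comes in three pictures, with C3-C6 measuring 1.33 Å at the reactant end of the path, C3-C6 at 1.35 Å in the transition state and C3-C6 at 1.49 Å at the end of the path. The bond from the vinyl group to the ring shows C6-C5 measuring 1.45 Å at the reactant end, C6-C5 at 1.45 Å at the saddle point and C6-C5 at 1.40 Å at the product end of the path.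

What remains is the new bond itself, which shows C3-C4 measuring 1.55 Å in the path's last minimum and C3-C4 at 2.37 Å at the transition state. The forecast of 2.31 Å for C3-C4 is 0.06 Å shorter than the calculated value. The potential approximates ωB97M-V with def2-TZVPD.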